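Notes for later, structures first. In `CCC[C:8]#[N+:9][S-:4]` the propyl group sits on C8, N9 stands in the middle with the formal positive charge, and S4 is the end atom with the formal negative charge. In `c1coc([CH:2]=[CH2:5])n1` C2 is the alkene carbon that bears the oxazole ring, joined to the ring carbon between nitrogen and oxygen, and C5 is the bare methylene end.

C8 and S4 each need one alkene carbon, and there are two ways to pair them. On the substituted carbon at carbon path C8-C2 forms and S4-C5 forms, giving `CCC[C:8]1=[N:9][S:4][CH2:5][C@H:2]1c1ncco1`. On the substituted carbon at sulfur path C8-C5 forms and S4-C2 forms, giving `CCC[C:8]1=[N:9][S:4][C@H:2](c2ncco2)[CH2:5]1`. On both paths the old alkene bond drops to a single bond and C8-N9 drops to a double bond. Either product has a five-membered ring, with the oxazole ring beside C8 in one and beside S4 in the other.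

The forecaster reasoned that the oxazole ring would conjugate with the double bond and concentrate density on the methylene carbon, a premise that is probably mistaken in its polarity, as an oxazole joined through its C=N carbon tends to draw density away from the methylene end. From that premise it reasoned that the substituted carbon would be the site best able to bear partial positive charge. The forecaster thought that C8 would be the more electrophilic end of the chain and would seek C5. The soft, polarizable sulfur end should tolerate the ring nearby and should stabilise the supposed positive character on C2. A bond from C8 to C2 would push the propyl group against the oxazole ring. On the forecaster's premise of an electron-rich methylene carbon, sulfur at C5 would also be a mismatch of polarity. The forecaster expected that the substituted carbon at sulfur path would have the lower barrier, and it guessed a definite gap between the two.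

The level is ωB97M-V/def2-TZVP//B3LYP-D3(BJ)/def2-SVP in the gas phase and the energies are given in electronic energy, unless something else is named; a barrier is counted from the separated molecules. The blind forecast that the substituted carbon at sulfur path would have the lower barrier does not hold: the barrier in electronic energy above the separated molecules at ωB97M-V/def2-TZVP//B3LYP-D3(BJ)/def2-SVP in the gas phase on the substituted carbon at sulfur path, 6.2 kcal/mol, is higher than that on the substituted carbon at carbon path, 4.4 kcal/mol. On the size of the separation, the blind forecast of 2.5 kcal/mol for the gap by which the substituted carbon at sulfur path would lie below the other, both barriers taken in electronic energy above the separated molecules at ωB97M-V/def2-TZVP//B3LYP-D3(BJ)/def2-SVP in the gas phase, came out 4.3 kcal/mol too large.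

Now the saddle points themselves. Bond orders are Wiberg bond orders in the IAO basis, at B3LYP-D3(BJ)/def2-SVP. With C8 pairing to C2, the optimised structure has C8-C2 at 2.28 Å and S4-C5 at 2.55 Å at the transition state of the substituted carbon at carbon path. C8-C2 stands at 28% of its change in bond order, and S4-C5 stands at 35% of its change in bond order. Turning to the other pairing, the saddle point has C8-C5 at 2.18 Å and S4-C2 at 2.87 Å at the transition state of the substituted carbon at sulfur path. C8-C5 stands at 31% of its change in bond order, and S4-C2 stands at 21% of its change in bond order. As for where these structures sit along the reaction, the transition state is early in both paths.

Setting the two barriers side by side, the barrier in electronic energy above the separated molecules at ωB97M-V/def2-TZVP//B3LYP-D3(BJ)/def2-SVP in the gas phase of the substituted carbon at sulfur path lies 1.8 kcal/mol above that of the substituted carbon at carbon path. At ωB97M-V/def2-TZVP, the substituted carbon at carbon path is favoured over the substituted carbon at sulfur path, of the paths computed. The levels tried do divide on this ordering. One more look at the barriers: the barrier in electronic energy above the separated molecules at B3LYP-D3(BJ)/def2-SVP in the gas phase on the substituted carbon at carbon path, 0.0 kcal/mol, and that on the substituted carbon at sulfur path, -0.2 kcal/mol, are about the same. Last come the products: the reaction energy in electronic energy between the separate, relaxed molecules of the two sides at ωB97M-V/def2-TZVP//B3LYP-D3(BJ)/def2-SVP in the gas phase on the substituted carbon at carbon path, -48.2 kcal/mol, and that on the substituted carbon at sulfur path, -48.5 kcal/mol, are about the same.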